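Let us begin with what the forecaster had on the desk, because you have the same things in front of you now. It could see the two structures, the list of bonds that change, the level and the medium. It could see no barrier, no bond length and no bond order from the calculation.

The step as drawn is `CO[C:2]1=[C:9](OC)[C@H:6](C)[C:3]1=O>>CO[C:2](/[C:9](OC)=[CH:6]/C)=[C:3]=O`. The molecule on the left contains a four-membered ring. Look at what sits on that ring. C2 and C9 each carry a methoxy group and share the ring double bond. C6 carries the methyl group and one hydrogen. C3 is the carbonyl carbon, and it is joined to C6 by a single bond. Now read across to the right-hand side. C3-C6 breaks, so the ring is gone. C3-C2 rises to a double bond, which gives the ketene unit. C9-C6 rises to a double bond as well, and C2-C9 drops to a single bond. The step drawn here, read from left to right, is an electrocyclic ring opening of a cyclobutenone to a vinylketene.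

What would you reason from the drawing alone? The forecaster reasoned that the two methoxy groups could give the breaking bond no direct help. It thought that their donation into the alkene would be partly lost during the shift of the double bond. It concluded that these groups should keep the barrier from dropping much. The carbonyl at C3 was expected to be the main driver, taking up electron density during the stretch of the bond. From all this the forecaster guessed a definite figure for the barrier. The forecaster judged that the gain from opening the ring would be partly offset by a poorly stabilised ketene. It concluded that the two ends of the path should lie close in energy, and it expected a central transition state near the middle of the path. It guessed a stretched C3-C6 distance to go with that central position.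

Now to the calculation. What kind of path is this? The path runs in one stage, and the saddle point carries a single imaginary frequency of 318i cm-1.

Start with the bond that breaks. The optimised structures have C3-C6 measuring 1.57 Å at the reactant end of the path and C3-C6 measuring 2.23 Å at the transition state. On that distance: the forecast of 2.15 Å for C3-C6 is 0.08 Å shorter than the calculated value and counts as a hit.

How high is the climb to that point? You need the ground rules for the energies here: what follows is electronic energy at ωB97M-V/def2-TZVP on geometries from B3LYP-D3(BJ)/def2-SVP in the gas phase wherever nothing else is named, with each barrier counted from the minimum at the reactant end of the path. Does a surrounding medium matter? Going from the gas phase to a conductor-like polarizable continuum model of acetonitrile at B3LYP-D3(BJ)/def2-SVP, in electronic energy, raises the barrier, counted from the reactant at its lowest located minimum, by 1.2 kcal/mol. For the other medium, going from the gas phase to a conductor-like polarizable continuum model of toluene at B3LYP-D3(BJ)/def2-SVP, in electronic energy, moves the barrier, counted from the reactant at its lowest located minimum, by 0.7 kcal/mol, which counts as about the same. Now change the method. Keeping the structures of the saddle point and of the minima on both sides as B3LYP-D3(BJ)/def2-SVP gave them, the barrier in electronic energy above the minimum at the reactant end of the path in the gas phase is 26.6 kcal/mol at B3LYP-D3(BJ)/def2-SVP, 27.4 kcal/mol at B3LYP/6-31G(d), 30.5 kcal/mol at M06-2X/6-311+G(d,p), 32.9 kcal/mol at ωB97X-D/def2-SVP and 30.7 kcal/mol at ωB97M-V/def2-TZVP. The blind forecast of 29.0 kcal/mol for the barrier in electronic energy above the minimum at the reactant end of the path at ωB97M-V/def2-TZVP//B3LYP-D3(BJ)/def2-SVP in the gas phase lies 1.7 kcal/mol under the calculated value and counts as a hit.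

And the far end of the path? Next comes a reaction energy of 19.4 kcal/mol in electronic energy between the minima at the two ends of the path at ωB97M-V/def2-TZVP//B3LYP-D3(BJ)/def2-SVP in the gas phase. At this level, the two ends lie further apart in energy than the forecaster expected.

That leaves the look of the saddle point. How far has each bond come? One definition is needed for that: by bond order is meant the Wiberg bond order in the IAO basis, by charge the IAO charge, at B3LYP-D3(BJ)/def2-SVP. Around C6 there is a C3-C6 bond order of 0.35 at the transition state and a C9-C6 bond order of 1.33. Around C2 there is a C3-C2 bond order of 1.36 and a C2-C9 bond order of 1.22. For the breaking bond, C3-C6 has made 65% of its change in bond order. The blind forecast that the transition state would be central does not hold: this is a late transition state.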